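Student: When someone quotes the barrier of this cycloaddition, which number do they mean?

Tutor: Let us start with the molecules as drawn. The dipole `[CH:5]#[N+:7][O-:4]` is a chain of three atoms, with a hydrogen on C5 and a formal negative charge on O4. The alkene `CC(=O)O[C:2]1=[CH:8]CCCC1` has its double bond C2-C8 inside a six-membered ring. C2 bears the acetoxy group and C8 bears a hydrogen. In the step C5-C2 forms and O4-C8 forms, C2-C8 drops to a single bond, and C5-N7 drops from a triple to a double bond. The product `CC(=O)O[C@@]12C=NO[C@@H]1CCCC2` has a new ring of five atoms fused to the carbocycle.

From the structures alone, the forecaster reasoned that both new bonds close in one transition state. It reasoned that the ester oxygen on C2 polarises the alkene, so that the easier pairing would put the dipole carbon on C8. The forecaster judged the pairing asked about to be the electronically poorer one. It expected the fully substituted C2 and the trisubstituted alkene to add to the cost, so the barrier should lie somewhat above that of a plain alkene with this dipole. The forecaster thought that trading two pi bonds for two sigma bonds should release much energy, and that the ring fusion and the mismatch would take a little of it back.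

Now a convention is needed: the level is ωB97M-V/def2-TZVP//B3LYP-D3(BJ)/def2-SVP in the gas phase and the energies are given in electronic energy, unless something else is named; a barrier is counted from the separated molecules. For the saddle point the calculation finds a 17.5 kcal/mol barrier in electronic energy above the separated molecules at ωB97M-V/def2-TZVP//B3LYP-D3(BJ)/def2-SVP in the gas phase. On that height, the blind forecast of 14.0 kcal/mol for the barrier in electronic energy above the separated molecules at ωB97M-V/def2-TZVP//B3LYP-D3(BJ)/def2-SVP in the gas phase was 3.5 kcal/mol too low. The product side comes out with a reaction energy of -48.6 kcal/mol in electronic energy between the separate, relaxed molecules of the two sides at ωB97M-V/def2-TZVP//B3LYP-D3(BJ)/def2-SVP in the gas phase. The blind forecast of -42.0 kcal/mol for the reaction energy in electronic energy between the separate, relaxed molecules of the two sides at ωB97M-V/def2-TZVP//B3LYP-D3(BJ)/def2-SVP in the gas phase was 6.6 kcal/mol too high.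

Next, the kind of energy, one at a time. With vibrations in their ground state one obtains an 18.8 kcal/mol barrier in electronic energy with zero-point energy above the separated molecules at ωB97M-V/def2-TZVP//B3LYP-D3(BJ)/def2-SVP in the gas phase. The thermal terms lead to a 17.8 kcal/mol barrier in enthalpy above the separated molecules at ωB97M-V/def2-TZVP//B3LYP-D3(BJ)/def2-SVP in the gas phase. Then comes a 30.7 kcal/mol barrier in free energy (harmonic, 1 atm) above the separated molecules at ωB97M-V/def2-TZVP//B3LYP-D3(BJ)/def2-SVP in the gas phase. The treatment of low modes after Grimme places the entropy of each vibration between that of a harmonic oscillator and that of a free rotor, closer to the rotor the softer the vibration, while zero-point energy and enthalpy stay harmonic. Treated so, the same saddle point has a 30.6 kcal/mol barrier in free energy (low modes after Grimme, 1 atm) above the separated molecules at ωB97M-V/def2-TZVP//B3LYP-D3(BJ)/def2-SVP in the gas phase. A change of standard state leaves a 28.8 kcal/mol barrier in free energy (harmonic, 1 M) above the separated molecules at ωB97M-V/def2-TZVP//B3LYP-D3(BJ)/def2-SVP in the gas phase.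

The geometries can also be kept and the level changed: the barrier in electronic energy above the separated molecules in the gas phase, always with the saddle point and the minima on both sides as optimised at B3LYP-D3(BJ)/def2-SVP, comes to 12.2 kcal/mol at B3LYP-D3(BJ)/def2-SVP, 17.5 kcal/mol at B3LYP/6-31G(d), 12.6 kcal/mol at PBE0-D3(BJ)/def2-SVP, 16.6 kcal/mol at ωB97X-D/def2-SVP and 17.5 kcal/mol at ωB97M-V/def2-TZVP. Measured against the geometry's own level, set against B3LYP-D3(BJ)/def2-SVP, ωB97X-D/def2-SVP//B3LYP-D3(BJ)/def2-SVP raises the barrier, counted from the separated molecules, by 4.3 kcal/mol, both in electronic energy in the gas phase.

Finally the medium. For the polar solvent, going from the gas phase to the SMD (solvation model based on density) continuum model of acetonitrile at B3LYP-D3(BJ)/def2-SVP, in electronic energy, raises the barrier, counted from the separated molecules, by 2.6 kcal/mol. For the other one, going from the gas phase to the SMD (solvation model based on density) continuum model of toluene at B3LYP-D3(BJ)/def2-SVP, in electronic energy, raises the barrier, counted from the separated molecules, by 1.9 kcal/mol.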